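Which groups sit on the reacting atoms of `COC(=O)C[N-:4]/[N+:3](C)=[N:1]/C.C[CH:2]=[CH2:9]>>COC(=O)C[N:4]1[N:3](C)[N:1](C)[CH2:9][C@@H:2]1C`? The left-hand molecule is a chain of three nitrogens, N4, N3 and N1, and each of them carries one carbon group. N4 holds a methylene group that carries a methyl ester group, and the carbonyl carbon of that ester is bonded to this methylene. N3, the middle nitrogen, holds a methyl group, and N1, at the other end of the chain, holds a methyl group as well. The second molecule is propene. C2 carries a methyl group and one hydrogen, and C9 is the methylene end, with two hydrogens.

Where do the charges and multiple bonds stand as drawn? N4 has the formal minus charge and N3 the formal plus charge. N1-N3 is drawn as a double bond and N3-N4 as a single bond. Propene is neutral, and C9-C2 is its double bond.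

As drawn, from left to right, this step is a 1,3-dipolar cycloaddition of an azimine to an alkene.

Which atoms of the two molecules meet? Two bonds form, N1-C9 and N4-C2. N1, with its methyl group, joins the methylene end of propene. N4, with its ester-bearing methylene group, joins the carbon that carries the methyl group.

What becomes of the double bonds? N1-N3 drops to a single bond, and C9-C2 drops to a single bond. No bond breaks as drawn, and no hydrogen moves.

What stands at the end of the step? The product `COC(=O)C[N:4]1[C@@H:2](C)[CH2:9][N:1](C)[N:3]1C` holds a saturated ring of five atoms, three nitrogens in a row and two carbons. Read round the ring, the atoms run N4, N3, N1, C9, C2 and back to N4. The formal charges are gone, and each nitrogen has three single bonds. The ester-bearing methylene group stays on N4, and the methyl groups stay on N3 and N1. C2 is now a stereocentre, with its methyl group, its hydrogen, N4 and C9 around it.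

At the saddle point the reacting atoms form a ring of five atoms, and the transition state is exo.

Energies are electronic, at B3LYP-D3(BJ)/def2-SVP in the gas phase, counted from the complex of the two partners; how far a bond has come means the share made of its change in Wiberg bond order between the path's two ends. The barrier comes to 13.2 kcal/mol, the reaction energy to -28.6 kcal/mol. At the saddle point N1-C9 measures 2.11 Å (bond order 0.39) and N4-C2 measures 2.14 Å (bond order 0.36).

There the two forming bonds have come 38% of their way on the mean; in its class, 45 steps computed alike, the median is 39% and eight of ten lie between 35% and 41%: this step lies inside that span. Up to a reaction energy of -26.9 kcal/mol, their median, these steps make up the more downhill half, with saddle points at a median of 38%; the other half at 40%: in this class the bonds have come less far at the saddle points of the more downhill steps; this step is of the more downhill half. Beside two other classes computed alike, from the most downhill on, each with its median reaction energy and the median of how far the bonds have come at its saddle points: a 1,3-dipolar cycloaddition of a nitrile sulfide to an alkyne, 205 steps: -75.4 kcal/mol, 18%; this step's class, 45 steps: -26.9 kcal/mol, 39%; a cheletropic loss of sulfur dioxide from a 3-sulfolene to a diene, 408 steps: +1.1 kcal/mol, 54%. A next step of this step's class has 4 points to allow for around the class's median: eight of ten or more of its steps keep within that; less far the more downhill that next step is. At the more reliable ωB97M-V/def2-TZVP the median reaction energy for the 1,3-dipolar cycloaddition of a nitrile sulfide to an alkyne would be about -83 kcal/mol in place of -75.4 kcal/mol. At ωB97M-V/def2-TZVP the median reaction energy for the cheletropic loss of sulfur dioxide from a 3-sulfolene to a diene would be about +14 kcal/mol in place of +1.1 kcal/mol.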